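`C1CC([CH2:1][CH2:6][O:2][CH:8]=[O:5])C1>>[OH:5][CH:8]=[O:2].C1CC([CH:1]=[CH2:6])C1`

`COC(=O)c1ccc([CH2:1][CH2:6][O:2][CH:8]=[O:5])cc1>>COC(=O)c1ccc([CH:1]=[CH2:6])cc1.[O:2]=[CH:8][OH:5]`

One class holds both reactions shown: taken from left to right as drawn, either one is an ester pyrolysis (syn elimination of an acid from a carboxylic or carbonic ester).

The cyclobutyl member and the 4-(methoxycarbonyl)phenyl member share one reacting chain. On the left-hand side stands one molecule, a formate ester, in which C1 carries H1 and is bonded to C6, C6 is bonded to O2, O2 is bonded to C8, and C8 carries O5 as its carbonyl oxygen. On the right-hand side stand two molecules: formic acid, with the former H1 on O5 and O2 as its carbonyl oxygen, and an alkene, whose double bond joins C1 and C6. Between the two sides H1-O5 forms, while H1-C1 breaks and C6-O2 breaks. C1-C6 rises to a double bond. O2-C8 rises to a double bond, and C8-O5 drops to a single bond. The one group changed from one member to the other stands on C1, an atom whose bonds change, on both sides: on the left-hand side as a neighbour of H1 and C6, on the right-hand side as the substituent of the alkene. The formic acid carries no part of it and is the same molecule in both members. In the cyclobutyl member, C1 is bonded to a carbon of a saturated four-membered ring. In the 4-(methoxycarbonyl)phenyl member, C1 is bonded to a carbon of a benzene ring, and the methoxycarbonyl group stands on the ring carbon para to that one, further off from the atoms whose bonds change.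

Only the medium changes; the reaction energies stay electronic and at B3LYP-D3(BJ)/def2-SVP; in the solvent model no structure is relaxed again: reactants and products stand as optimised in the gas phase; two reaction energies within 1.0 kcal/mol of each other are too close to call; otherwise the more negative one is named as the lower; for both members the reaction energy is taken between the separate, relaxed molecules of the two sides, right-hand side less left-hand side.

For the reaction energy in the gas phase the calculation returns 20.5 kcal/mol for the cyclobutyl member and 17.5 kcal/mol for the 4-(methoxycarbonyl)phenyl member, so that the 4-(methoxycarbonyl)phenyl member lies 3.0 kcal/mol lower.

In a conductor-like polarizable continuum model of acetonitrile the cyclobutyl member shows a reaction energy of 17.7 kcal/mol, the 4-(methoxycarbonyl)phenyl member one of 14.9 kcal/mol; the two differ by 2.8 kcal/mol, with the 4-(methoxycarbonyl)phenyl member the lower.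

Run the 4-(methoxycarbonyl)phenyl member's reaction forwards and the cyclobutyl member's backwards, on paper: the energy of that exchange is the 4-(methoxycarbonyl)phenyl member's reaction energy less the cyclobutyl member's.

The cyclobutyl member's reaction energy shifts by -2.8 kcal/mol between the gas phase and the conductor-like model of acetonitrile; the 4-(methoxycarbonyl)phenyl member's shifts by -2.6 kcal/mol; the difference reads -3.0 kcal/mol in the gas phase and -2.8 kcal/mol in the conductor-like model of acetonitrile and so changes by 0.2 kcal/mol.

For 156 pairs from 168 reactions of the class, this change of medium shifts a reaction energy by 2.9 kcal/mol and the difference within a pair by 0.3 kcal/mol, median sizes; in eight pairs out of ten the difference changes by at most 0.6 kcal/mol; ranking is possible in the gas phase for 87 pairs: in the conductor-like model of acetonitrile the ranking comes out the same in 75, opposite in none, too close to call in 12; this pair was itself counted.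

For a pair of the class that was not counted, the difference in the conductor-like model of acetonitrile can be put equal to the one in the gas phase, a rule that is off by 0.6 kcal/mol or less eight times out of ten; the ranking is kept in 75 of 87 ranked pairs; single reaction energies are shifted at least twice as much, 2.9 kcal/mol against 0.3 kcal/mol in the median; whether the continuum model is right in itself, these counts do not say.

The rule, applied to this pair, misses by 0.2 kcal/mol, within the 0.6 kcal/mol allowed; the 4-(methoxycarbonyl)phenyl member stays the lower member, in the gas phase and in the conductor-like model of acetonitrile.

How often such an estimate holds was counted on some computed cases of the class; for further cases it may hold less often.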